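`[CuH:4]<-1(<-[P:2](C)(C)C)(<-[P](C)(C)C)<-[CH2:5]=[CH:3]1CCC1=C(C)C(c2ccccc2C1=O)=O`

The organic partner is a naphthoquinone that carries a methyl group and a butenyl chain on its quinone ring, and it is bound to Cu4 through the terminal alkene of that chain, held side-on across C3 and C5. The complex and its product are drawn here: `[CuH:4]<-1(<-[P:2](C)(C)C)(<-[P](C)(C)C)<-[CH2:5]=[CH:3]1CCC1=C(C)C(c2ccccc2C1=O)=O>>[Cu:4]([C@H:3](CCC1C(=O)c2c(C(C=1C)=O)cccc2)[CH3:5])(<-[P:2](C)(C)C)<-[P](C)(C)C`. The drawing shows an insertion of an alkene into a copper-hydrogen bond that leaves copper on the inner carbon. The metal bears H4 directly as a hydride, and the alkene serves as its organic ligand. In the starting complex Cu4 holds two trimethylphosphine ligands. In the end form Cu4 sits on C3, a stereocentre that carries the chain leading to the quinone and a new methyl group made from C5 and the former H4, while the phosphines stay on the metal. The neural network potential OrbMol v2 produced both energies and geometries; OrbMol v2 was fitted to ωB97M-V/def2-TZVPD, and a small network taught at this level on like steps corrected geometries and energies alike. Which alkene carbon receives H4, and which one keeps the metal? In the drawing C5-H4 forms while Cu4-H4 and Cu4-C5 break. The direction of addition was set by the drawing and not found by the calculation, and the direction with Cu4 on C5 is not told here. Does the quinone ring, with its carbonyl groups and its ring alkene, enter the account as a site of attack? No other reactive group of the molecule was tried. Which spin state describes the complex along the path? All three points were computed with paired spins, as a singlet. The reading of the geometry starts with the travelling hydrogen. Before the step Cu4-H4 is 1.60 Å, at the transition state 1.62 Å. At the saddle point C5-H4 is 1.70 Å, after the step 1.10 Å. The carbon end that parts from the metal comes next. At the transition state Cu4-C5 is 2.11 Å; it is 2.23 Å before the step and 2.97 Å after the step. The alkene carbons themselves follow. At the saddle point C3-C5 reads 1.42 Å; it is 1.35 Å before the step and 1.53 Å after the step. The other carbon end stays on the metal as the new alkyl link. Cu4-C3 is 2.03 Å after the step. The phosphine contact completes the geometry. At the saddle point Cu4-P2 is 2.26 Å, after the step 2.27 Å. With the shapes in hand, the energies follow. Gas-phase electronic energy is meant, counted from the starting form. The path from hydride complex to alkyl complex crosses a saddle point 8.5 kcal/mol above the start. A single starting conformer lies behind the barrier. The step ends 21.8 kcal/mol below its start. The alkyl complex faces a return barrier of 30.3 kcal/mol. Zero-point energy is missing from the electronic energies, while a hydrogen moves in this step.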